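The forecaster had the structures, the bonds that change and the question in front of it. It had no number from the calculation.

The step as drawn is this: `C=C[C@@](C)(CC[C@@H]1[C@@]2([C@@H](CC=C1C)C(CCC2)(C)C)C)O[C@H]1[C@@H:2]([C@@H:7]([O:3][C:1](=[O:8])C)[C@H]([C@H](C)O1)OC(C)=O)O>>[C@H]12C(CCC[C@]1(C)[C@H](C(C)=CC2)CC[C@](C)(C=C)O[C@H]1[C:2](=[CH:7][C@H]([C@@H](O1)C)OC(=O)C)O)(C)C.C[C:1](=[O:3])[OH:8]`

In kind, the step is a loss of acetic acid from an acetate.

The reactant carries a six-membered ring with one oxygen in it. C7 and C2 are neighbours on that ring. C7 bears the acetate through O3, and C1 is the carbonyl carbon of that acetate, with O8 as its carbonyl oxygen. C2 bears a hydroxyl group and H2. O8-H2 forms, while C7-O3 and C2-H2 break. C7-C2 becomes a double bond, O3-C1 rises to a double bond, and C1-O8 falls to a single bond.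

How high should the barrier be? The forecaster pictured O8 reaching over to take H2 from C2. It expected some positive charge at C7. The forecaster reasoned that oxygen-bearing carbons on both sides of C7 would disfavour that charge and raise the barrier somewhat. Against this, the forecaster thought the hydroxyl on C2 would make H2 a little easier to remove. It also expected the ring to permit the needed syn arrangement only at some cost. From that balance the forecaster inferred one figure for the barrier.

Where should H2 sit at the saddle point? The forecaster expected H2 to be nearly shared between C2 and O8. It reasoned that advanced carbon-oxygen cleavage would make the acetate oxygen quite basic, and that O8-H2 should be slightly the shorter of the two distances.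

Now the energy. Geometries and energies are those of a neural network potential named OrbMol v2. The potential stands in for ωB97M-V in def2-TZVPD. Every electronic energy holds a correction from a small network taught on similar steps at the potential's target DFT level. Gas-phase free energy (1 atm, 298 K, Grimme's treatment of low modes) is meant, measured from the reactant-side minimum. The computation returns a 43.2 kcal/mol barrier for this step. The blind forecast of 46.0 kcal/mol for the barrier proved 2.8 kcal/mol too high. A single starting conformer lies behind the barrier.

What separates reactant and products in energy? The step carries a -3.8 kcal/mol reaction energy, from start to end of the path, the products staying together as one complex.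

Next come the bonds themselves. Bond orders are Wiberg's, taken from GFN2-xTB. The bonds that form or break show O8-H2 with a bond order of 0.33 at the saddle, C7-O3 with a bond order of 0.32 and C2-H2 with a bond order of 0.48. Beside them stand C1-O8 with a bond order of 1.42, O3-C1 with a bond order of 1.48 and C7-C2 with a bond order of 1.32.

What of the bond to the leaving acetate? The reactant has C7-O3 measuring 1.43 Å at the path's start, and the optimised saddle point shows a C7-O3 distance of 2.01 Å in the transition structure.

The hydrogen remains. What distance separates C2 from H2? The reactant has C2-H2 measuring 1.09 Å at the start of the path, and the saddle point has C2-H2 of length 1.29 Å at the saddle. The forecast of 1.32 Å for C2-H2 came out 0.03 Å too long.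

And on the oxygen side? The product has an O8-H2 length of 0.98 Å at the product end of the path, and the saddle point has O8-H2 measuring 1.35 Å at the saddle. The forecast of 1.29 Å for O8-H2 lay 0.06 Å too short. The guess that O8-H2 would be slightly shorter than C2-H2 at the saddle did not hold. Thermal terms come from the potential without the correction.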